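Look first at the groups on the reacting atoms, as you find them drawn here: `CC(C)C[C:9](=O)[O:3]/[CH:5]=[CH:7]\[CH:8]=[N:1]\C>>CC(C)C[C:9](=O)[N:1](C)/[CH:8]=[CH:7]\[CH:5]=[O:3]`. The step drawn here, read from left to right, is a 1,5-shift of an acyl group from oxygen to nitrogen. What is the molecule on the left, `C/[N:1]=[CH:8]/[CH:7]=[CH:5]\[O:3][C:9](=O)CC(C)C`? It is an enol ester joined to an imine. O3 carries the carbonyl carbon C9 on one side and the alkene carbon C5 on the other, and C9 bears its own carbonyl oxygen and an isobutyl group. C5 is double-bonded to C7, with O3 and C8 cis across that double bond. C8 is double-bonded to N1, and N1 bears a methyl group. C5, C7 and C8 each carry one hydrogen. Count along the chain from O3 and you reach N1 as the fifth atom. And the molecule on the right, `CC(C)C[C:9](=O)[N:1](C)/[CH:8]=[CH:7]\[CH:5]=[O:3]`? You have an amide at N1, whose three partners are C9, C8 and the methyl carbon, and an aldehyde at C5. Which bonds change? N1-C9 forms and O3-C9 breaks. C5-O3 rises to a double bond, and C8-C7 rises to a double bond. N1-C8 drops to a single bond, and C7-C5 drops to a single bond. Every barrier is taken from the reactant at its lowest located minimum; the geometries are those optimised in the gas phase, and a solvent model enters by single-point energies on them; every barrier here is an electronic energy at B3LYP-D3(BJ)/def2-SVP. In the gas phase this step's barrier is 12.1 kcal/mol; in a conductor-like polarizable continuum model of toluene it is 11.3 kcal/mol: the change of medium shifts the barrier by -0.8 kcal/mol. Among the steps counted for the class, 155 in all, the same change of medium shifts the barrier by -0.9 kcal/mol in the median, and by -1.5 kcal/mol to -0.2 kcal/mol in eight of ten; this step, itself counted, lies within that span. Where a further step of this class comes in, take 0.9 kcal/mol off the value in the gas phase, and the result estimates that step's barrier in the conductor-like model of toluene; the margin on that is 0.7 kcal/mol, the farthest that the span runs from its median; the margin is as wide as the shift scatters in the class and says nothing of a model's accuracy; more than half of the median shift is margin here (0.7 kcal/mol of 0.9 kcal/mol): the direction carries to a further step, the size much less so. On the present step 12.1 kcal/mol less 0.9 kcal/mol comes out at 11.2 kcal/mol; the calculation in the conductor-like model of toluene gives 11.3 kcal/mol; the two lie 0.1 kcal/mol apart, inside the margin; with nothing taken off the gap would be 0.8 kcal/mol.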